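Look at what is drawn before you think about any energy. On one side you have `C/[CH:1]=[CH:4]/[CH:3]=[CH2:7]`: a chain of four carbons, C1, C4, C3 and C7, with double bonds C1-C4 and C3-C7, a methyl group on C1 and a bare methylene end at C7. On the other side you have `FC[CH:6]=[O:2]`: a carbonyl group, C6 and O2, with a fluoromethyl group on C6. C1 and C7 are the ends of the diene, and C6 and O2 are the ends of the carbonyl group, so a ring can close across them.

How many ways can that happen? There are two ways round. The ortho way is `C/[CH:1]=[CH:4]/[CH:3]=[CH2:7].FC[CH:6]=[O:2]>>C[C@@H:1]1[CH:4]=[CH:3][CH2:7][O:2][C@@H:6]1CF`, where C1-C6 and C7-O2 form. The meta way is `C/[CH:1]=[CH:4]/[CH:3]=[CH2:7].FC[CH:6]=[O:2]>>C[C@H:1]1[CH:4]=[CH:3][CH2:7][C@@H:6](CF)[O:2]1`, where C7-C6 and C1-O2 form. Either way C4-C3 rises to a double bond, while C1-C4, C3-C7 and C6-O2 each drop to a single bond. Each way round comes in an endo and an exo form, and that gives you four paths: endo ortho, endo meta, exo meta and exo ortho.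

What would you guess from these structures alone? The forecaster reasoned that C6 would be the electrophilic end of the carbonyl group and O2 the nucleophilic end. The forecaster thought that the methyl group on C1 would push electron density onto C7. The forecaster argued that C6 should bond to C7 and O2 to C1, and that this pairing would also keep the new carbon-carbon bond away from the methyl group. The forecaster expected that both ortho paths would lie above both meta paths. The forecaster judged that the saturated fluoromethyl group would gain nothing in an endo arrangement, and that exo should lie below endo for each way round. The forecaster expected that endo ortho would lie highest of the four.

Energies are given in electronic energy at ωB97M-V/def2-TZVP//B3LYP-D3(BJ)/def2-SVP in the gas phase and a barrier is counted from the separated molecules, unless something else is named. The blind forecast that the barriers would rise in the order the exo meta path, the endo meta path, the exo ortho path and the endo ortho path does not hold: in rising order of the barrier in electronic energy above the separated molecules at ωB97M-V/def2-TZVP//B3LYP-D3(BJ)/def2-SVP in the gas phase: the endo meta path, 19.0 kcal/mol; the exo meta path, 20.6 kcal/mol; the endo ortho path, 23.3 kcal/mol; the exo ortho path, 26.5 kcal/mol.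

Now the transition states. In all four, the reacting atoms form a ring of six atoms. For what comes next, the bond orders are of Wiberg's kind, in the IAO basis and the charges are IAO charges, at B3LYP-D3(BJ)/def2-SVP.

How far have the bonds come? Take the ortho bonds, C1-C6 and C7-O2. You find lengths of 2.05 Å for C1-C6 and 2.01 Å for C7-O2 at the transition state of the endo ortho path, and the transition state of the endo ortho path is central. Beside them stand lengths of 2.12 Å for C1-C6 and 1.99 Å for C7-O2 at the transition state of the exo ortho path, and the transition state of the exo ortho path is central. On the meta side the bonds are C7-C6 and C1-O2. Here you find lengths of 2.00 Å for C7-C6 and 2.11 Å for C1-O2 at the transition state of the endo meta path, and the transition state of the endo meta path is early. Turn to exo meta and you see lengths of 2.01 Å for C7-C6 and 2.11 Å for C1-O2 at the transition state of the exo meta path, and the transition state of the exo meta path is early. At the transition state of the exo meta path, C7-C6 is further along than C1-O2.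

What about endo against exo on the meta side? The endo meta path is favoured over the exo meta path, of the paths computed. In the calculation, the barrier in electronic energy above the separated molecules at ωB97M-V/def2-TZVP//B3LYP-D3(BJ)/def2-SVP in the gas phase of the endo meta path lies 1.6 kcal/mol below that of the exo meta path.

Next, look at the carbonyl oxygen. In rising order of the charge on O2 at the transition state: the endo meta path, -0.48 e, and the exo meta path, -0.48 e, about the same; the endo ortho path, -0.44 e, and the exo ortho path, -0.43 e, about the same.

Does the charge on O2 go along with the barrier here?

Among the four paths, in every pair that differs in both, the lower barrier in electronic energy above the separated molecules at ωB97M-V/def2-TZVP//B3LYP-D3(BJ)/def2-SVP in the gas phase goes with the more negative charge on O2 at the transition state; in two further pairs the barrier differs though that charge does not.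

Now the reaction energies. In rising order of the reaction energy in electronic energy between the separate, relaxed molecules of the two sides at ωB97M-V/def2-TZVP//B3LYP-D3(BJ)/def2-SVP in the gas phase: the endo meta path, -31.1 kcal/mol, and the exo meta path, -30.2 kcal/mol, about the same; the endo ortho path, -28.2 kcal/mol, and the exo ortho path, -27.5 kcal/mol, about the same.

Does the reaction energy go along with the barrier here?

Among the four paths, in every pair that differs in both, the lower barrier in electronic energy above the separated molecules at ωB97M-V/def2-TZVP//B3LYP-D3(BJ)/def2-SVP in the gas phase goes with the lower reaction energy between the separate, relaxed molecules of the two sides; in two further pairs the barrier differs though the reaction energy does not.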